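The bond to be made in `FC(F)(F)/[N:8]=[CH:7]/[CH:2]=[N+:1]=[N-:9]>>FC(F)(F)[n:8]1[n:9][n:1][cH:2][cH:7]1` is N8-N9, and none is drawn as broken. The step drawn here, read from left to right, is a ring closure of an alpha-diazoimine to a 1,2,3-triazole.

What does the reactant hold at its two ends? It is an open chain. At one end, N8 carries the trifluoromethyl group and is double-bonded to C7. At the other end stands the diazo group on C2, with the formal positive charge on N1 and the formal negative charge on the terminal N9.

What lies between those ends? C7 and C2 each carry one hydrogen and are joined by a single bond.

What else changes as drawn? N8-C7 and C2-N1 each drop to a single bond, and C7-C2 rises to a double bond.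

What is new in the product? The new ring is five-membered, and its atoms carry no formal charge. N8 now bears N9 beside C7 and the trifluoromethyl group.

On geometries from B3LYP-D3(BJ)/def2-SVP throughout: electronic energies in the gas phase, with barriers from the reactant at its lowest located minimum.

This step's barrier is 10.4 kcal/mol at B3LYP-D3(BJ)/def2-SVP and 11.7 kcal/mol at B3LYP-D3(BJ)/def2-TZVP: it moves by +1.3 kcal/mol. The class's own record, 80 steps computed alike: a median move of +1.0 kcal/mol, eight of ten from +0.5 kcal/mol to +1.3 kcal/mol: this step lies at the upper edge of that span. The barrier at B3LYP-D3(BJ)/def2-TZVP of a next step computed alike is estimated by its barrier at B3LYP-D3(BJ)/def2-SVP with the class's median added, give or take 0.5 kcal/mol: in the class itself that held for eight of ten or more of the steps. If nothing is added, this step's barrier at B3LYP-D3(BJ)/def2-SVP is 1.3 kcal/mol off the one at B3LYP-D3(BJ)/def2-TZVP; with the median added the sum reads 11.4 kcal/mol and misses by 0.3 kcal/mol: within the allowance. This step belongs to the 80 steps counted.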